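`CC#C[C:1](=O)[C:4]#[N:3]`

A propynyl chain and a carbonyl oxygen sit on C1, and on the same carbon stands the cyano group, with C4 bound to C1 and N3 at its other end: `CC#C[C:1](=O)[C:4]#[N:3]>>CC#C[C:1](=O)[N+:3]#[C-:4]`. In this step, as in every member of its class, a carbon-nitrogen bond forms and a carbon-carbon bond breaks; the members are steps that start from one molecule, all from two public data sets and recomputed here. In the steps of one class the same bonds change and the same ones share an atom; the members have at most 10 non-hydrogen atoms.

The reactant is an acyl cyanide, an open chain with a methyl group at the other end of the alkyne. The only hydrogens in the molecule are the three on that methyl group. C1 is the carbonyl carbon, and its three neighbours as drawn are the oxygen, an alkyne carbon and C4, none of them bearing a hydrogen. C4 and N3 share a triple bond, N3 carries nothing else, and neither atom has a formal charge. The change is an exchange of ends at C1: the bond C1-C4 breaks, and a new bond C1-N3 forms. At the saddle point C1, C4 and N3 form a ring of three atoms. The product is an acyl isocyanide, in which N3 now bears C1 and C4 and a formal positive charge, while C4, bound to N3 alone, bears a formal negative charge.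

On geometries from B3LYP-D3(BJ)/def2-SVP throughout: electronic energies in the gas phase, with barriers from the minimum at the reactant end of the path. This step's barrier is 47.0 kcal/mol at B3LYP-D3(BJ)/def2-SVP and 42.4 kcal/mol at ωB97M-V/def2-TZVP: it moves by -4.6 kcal/mol. The class's own record, 297 steps computed alike: a median move of -1.9 kcal/mol, eight of ten from -5.2 kcal/mol to +5.7 kcal/mol: this step lies inside that span. The class's median move, -1.9 kcal/mol, is smaller than the allowance, so it is the allowance that counts; take the barrier at B3LYP-D3(BJ)/def2-SVP of a next step computed alike and add the median of its class; the barrier at ωB97M-V/def2-TZVP should lie within 7.6 kcal/mol of that: in the class itself that held for eight of ten or more of the steps. With nothing added this step's barriers at B3LYP-D3(BJ)/def2-SVP and at ωB97M-V/def2-TZVP lie 4.6 kcal/mol apart; the sum with the median, 45.1 kcal/mol, is 2.7 kcal/mol off, within the allowance. This step is one of the 297 steps counted.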